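What did the forecaster have to go on? Only the drawn structures, the two bonds that change, the level and the medium. No number of the calculation was at hand.

What do the structures show? The reactant is `C[CH2:2][N+:1](=C(N)N)[O-:7]`. N1 bears a formal positive charge and O7 a formal negative one, and these two atoms are bonded to each other. The ethyl group hangs on N1 through C2. The product is `C[CH2:2][O:7][N:1]=C(N)N`, drawn without formal charges, and there C2 is bonded to O7. So C2-N1 breaks and C2-O7 forms, and the three reacting atoms make a ring of three at the saddle point.

How did the forecaster picture that ring? The forecaster pictured C2 bridging N1 and O7 with both partial bonds stretched. It reasoned that the carbon would lie over the middle of a short nitrogen-oxygen bond, so the two distances should come out about equal. The forecaster thought the shape of such a bridge would keep the transition state central.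

How high did it think the climb would be? The forecaster argued that a saturated migrating carbon would have no pi system to support the bridged arrangement. It reasoned that the two amino groups would make N1 reluctant to release the ethyl group. The forecaster judged that a primary carbon should offer little support for positive charge at the bridging position, so a high barrier was expected.

What does the saddle point look like in the calculation? It shows lengths of 1.94 Å for C2-O7 and 1.88 Å for C2-N1 at the transition state.

How strong are the two partial bonds there? A word on the measure comes before the values: bond orders are Wiberg bond orders in the IAO basis and charges are IAO charges, at B3LYP-D3(BJ)/def2-SVP on the data set's geometries. The calculation gives a C2-O7 bond order of 0.38 at the transition state and a C2-N1 bond order of 0.44. On each bond's share of its change: C2-O7 stands at 36% of its change in bond order, and C2-N1 stands at 53% of its change in bond order. For the pair, the two forming and breaking bonds have made 45% of their change in bond order on average.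

Where does the charge sit in the ring? The calculation puts -0.17 e on N1, 0.01 e on C2 and -0.55 e on O7.

What are the energies, and whose are they? A convention applies: unless something else is named, an energy here is an electronic energy at B3LYP-D3/TZVP in the gas phase, and a barrier is counted from the reactant as the data set optimised it on its own. Bond orders and charges are ours, at B3LYP-D3(BJ)/def2-SVP on the geometries of the RGD1 data set; the energies are that set's own, at B3LYP-D3/TZVP; the set assigned the saddle point to this reaction with a trained classifier, and it reports no path followed from it at a DFT level.

How high is the saddle point? The calculation gives a barrier in electronic energy at B3LYP-D3/TZVP in the gas phase (above the reactant as the data set optimised it on its own) that comes to 62.2 kcal/mol.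

How do the two sides compare? The calculation gives a reaction energy in electronic energy at B3LYP-D3/TZVP in the gas phase (between the molecules of the two sides, each as the data set optimised it on its own) that comes to -9.0 kcal/mol.

And the way back? For it the calculation gives a 71.2 kcal/mol reverse barrier in electronic energy at B3LYP-D3/TZVP in the gas phase (above the product as the data set optimised it on its own).

What became of the forecast, item by item? On the position of the transition state: the blind forecast that the transition state would be central holds: the transition state is central.

On the forming bond: the blind forecast of 2.05 Å for C2-O7 at the transition state is 0.11 Å longer than the calculated value and counts as a hit.

On the breaking bond: the forecast of 2.05 Å for C2-N1 is 0.17 Å longer than the calculated value.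

On the barrier: the blind forecast of 44.0 kcal/mol for the barrier in electronic energy at B3LYP-D3/TZVP in the gas phase (above the reactant as the data set optimised it on its own) lies 18.2 kcal/mol under the calculated value.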